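`CC/[CH:5]=[N+:3](/C)[O-:6].COC[CH:8]=[CH2:2]`

Two bonds have to be made, C5-C2 and O6-C8, and I read them off `CC/[CH:5]=[N+:3](/C)[O-:6].COC[CH:8]=[CH2:2]>>CC[C@@H:5]1[N:3](C)[O:6][C@H:8](COC)[CH2:2]1`. No pair of atoms loses its bond altogether. C5-N3 drops to a single bond. C2-C8 drops to a single bond. As drawn, from left to right, this step is a 1,3-dipolar cycloaddition of a nitrone to an alkene.

I place the groups. C5 carries the ethyl group and is double-bonded to N3. N3 bears a methyl group and the formal positive charge. O6 bears the formal negative charge. C8 carries the methoxymethyl group, and C2 is the methylene end. A ring closes through C5, N3, O6, C8 and C2.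

The transition state I follow is exo, and at this saddle point the reacting atoms form a ring of five atoms. The saddle point and the minima on both sides were optimised at B3LYP-D3(BJ)/def2-SVP in the gas phase. Every other level is a single point on those structures. How high is the barrier at the geometry's own level? What does each other level give? And what does the whole step release?

I fix the convention now: unless something else is named, an energy here is an electronic energy at B3LYP-D3(BJ)/def2-SVP in the gas phase and a barrier is counted from the separated molecules. My starting number is a 7.7 kcal/mol barrier at B3LYP-D3(BJ)/def2-SVP in the gas phase, in electronic energy, above the separated molecules.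

I change the basis set and keep the rest of the level's name. That gives a 6.4 kcal/mol barrier at B3LYP-D3(BJ)/6-31G(d)//B3LYP-D3(BJ)/def2-SVP in the gas phase, in electronic energy, above the separated molecules. Now I move to another functional and take its two basis sets in turn. The calculation has a 12.3 kcal/mol barrier at ωB97X-D/6-311+G(d,p)//B3LYP-D3(BJ)/def2-SVP in the gas phase, in electronic energy, above the separated molecules. Its second basis set brings a 14.3 kcal/mol barrier at ωB97X-D/def2-TZVP//B3LYP-D3(BJ)/def2-SVP in the gas phase, in electronic energy, above the separated molecules. One more functional remains, and with it I get a 13.8 kcal/mol barrier at M06-2X/def2-TZVP//B3LYP-D3(BJ)/def2-SVP in the gas phase, in electronic energy, above the separated molecules.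

Now the reaction energies, in the same order. I start from a -32.3 kcal/mol reaction energy at B3LYP-D3(BJ)/def2-SVP in the gas phase, in electronic energy, between the separate, relaxed molecules of the two sides. Next comes a -34.3 kcal/mol reaction energy at B3LYP-D3(BJ)/6-31G(d)//B3LYP-D3(BJ)/def2-SVP in the gas phase, in electronic energy, between the separate, relaxed molecules of the two sides. The following level gives a -33.8 kcal/mol reaction energy at ωB97X-D/6-311+G(d,p)//B3LYP-D3(BJ)/def2-SVP in the gas phase, in electronic energy, between the separate, relaxed molecules of the two sides. After it I write down a -32.1 kcal/mol reaction energy at ωB97X-D/def2-TZVP//B3LYP-D3(BJ)/def2-SVP in the gas phase, in electronic energy, between the separate, relaxed molecules of the two sides. The final entry is a -33.4 kcal/mol reaction energy at M06-2X/def2-TZVP//B3LYP-D3(BJ)/def2-SVP in the gas phase, in electronic energy, between the separate, relaxed molecules of the two sides.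

Now I set each barrier beside my starting number. From B3LYP-D3(BJ)/def2-SVP to B3LYP-D3(BJ)/6-31G(d)//B3LYP-D3(BJ)/def2-SVP the barrier, counted from the separated molecules, falls by 1.3 kcal/mol; both barriers are in electronic energy in the gas phase. I go on to the next level: from B3LYP-D3(BJ)/def2-SVP to ωB97X-D/6-311+G(d,p)//B3LYP-D3(BJ)/def2-SVP the barrier, counted from the separated molecules, rises by 4.6 kcal/mol; both barriers are in electronic energy in the gas phase. The one after it is next: from B3LYP-D3(BJ)/def2-SVP to ωB97X-D/def2-TZVP//B3LYP-D3(BJ)/def2-SVP the barrier, counted from the separated molecules, rises by 6.6 kcal/mol; both barriers are in electronic energy in the gas phase. I close the list with the remaining level: from B3LYP-D3(BJ)/def2-SVP to M06-2X/def2-TZVP//B3LYP-D3(BJ)/def2-SVP the barrier, counted from the separated molecules, rises by 6.1 kcal/mol; both barriers are in electronic energy in the gas phase.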